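`CN(C)C(=O)[C@:5]12[CH:6]=[CH:11][C@H:9]([CH:8]=[CH:4]1)[CH2:10][CH2:7]2`

The bonds to settle are C5-C7 and C9-C10, which have to break, and C10-C7, which has to become a double bond, in this reaction: `CN(C)C(=O)[C@:5]12[CH:6]=[CH:11][C@H:9]([CH:8]=[CH:4]1)[CH2:10][CH2:7]2>>CN(C)C(=O)[c:5]1[cH:6][cH:11][cH:9][cH:8][cH:4]1.[CH2:10]=[CH2:7]`.

As drawn, from left to right, this step is a retro-Diels-Alder loss of an alkene from a bicyclooctadiene to an arene.

Take the left-hand structure apart atom by atom, as you would when checking a drawing. C5 and C9 are the two bridgeheads, and three bridges of two carbons each run between them. One bridge is C6 and C11, joined by a double bond. Another is C4 and C8, also joined by a double bond. The remaining bridge is C7 and C10, two methylene carbons joined by a single bond. C7 is tied to C5, and C10 is tied to C9.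

Two bonds break in this step, C5-C7 and C9-C10, and that cuts the saturated bridge loose at both ends. It leaves as ethene, and C10-C7 rises to a double bond. What stays behind is a ring of six carbon atoms: C5, C6, C11, C9, C8 and C4. Every bond of that ring changes its drawing. C5-C6, C5-C4, C11-C9 and C9-C8 are single bonds in the reactant, and each gains double-bond character. C6-C11 and C8-C4 are drawn as double bonds in the reactant. In the product, all six are drawn as bonds of the arene.

Now for what the reacting atoms carry. C5 bears the dimethylamide group, attached through its carbonyl carbon, and it has no hydrogen: its four bonds go to that carbonyl carbon, C6, C4 and C7. C9 carries a hydrogen, and its other three bonds go to C11, C8 and C10. C7 and C10 each carry two hydrogens. C6 and C4 are the alkene carbons next to C5, C11 and C8 are the alkene carbons next to C9, and each of these four carries one hydrogen. The dimethylamide group stays on C5 and ends up on the benzene ring of the product, with none of its own bonds broken as drawn. The two breaking bonds differ at one end: C5-C7 joins a methylene carbon to the carbon bearing the amide, and C9-C10 joins a methylene carbon to a carbon bearing a hydrogen.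

A bond's progress is the share made of its change in Wiberg bond order from end to end of the path; the energies, electronic, in the gas phase, at B3LYP-D3(BJ)/def2-SVP, count from the minimum at the reactant end of the path.

This step's barrier is 29.0 kcal/mol and its reaction energy -9.1 kcal/mol.

At the saddle point C5-C7 measures 2.12 Å (bond order 0.46) and C9-C10 measures 2.09 Å (bond order 0.48).

The 43 steps of its class, computed alike, have a median of 50% for how far the two breaking bonds have come at the saddle point, and eight of ten lie between 49% and 50%; here it is 50% on the mean: this step lies at the upper edge of that span, within a point of its end.

Of these steps the half with a reaction energy of -10.3 kcal/mol or under has its saddle points at a median of 49%, the other half at 50%: within a point of each other: in this class the two halves do not part; this step is of the less downhill half.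

The 87 classes computed alike, cut in three by their median reaction energies: in the most downhill third (-107.9 kcal/mol to -31.5 kcal/mol) the classes' saddle points lie at a median of 27%, in the middle third at 39%, in the third at the uphill end (-9.5 kcal/mol to +39.7 kcal/mol) at 51%; this step's class, at -10.3 kcal/mol, is of the middle third; for related steps textbooks know this direction, the more downhill the earlier the saddle point, as the Hammond postulate.

Eight of ten or more of the steps of this step's class keep within one point of its median; allow for as much on a next step of the class. With the geometries unchanged, a better level, ωB97M-V/def2-TZVP, gives this step a barrier of 36.0 kcal/mol and a reaction energy of -2.9 kcal/mol. At ωB97M-V/def2-TZVP the median reaction energy for this step's class would be about -5 kcal/mol in place of -10.3 kcal/mol.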